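`C/[N:3]=[CH:9]/[O:6][C:8](=O)C1CCCC1>>C[N:3]([CH:9]=[O:6])[C:8](=O)C1CCCC1`

`C/[N:3]=[CH:9]/[O:6][C:8](=O)c1ccccc1>>C[N:3]([CH:9]=[O:6])[C:8](=O)c1ccccc1`

Each of the two reactions drawn here, read from left to right, is a Mumm rearrangement.

Both the cyclopentyl member and the phenyl member share one reacting chain: a methyl group on N3, N3 doubly bonded to C9, C9 carrying one hydrogen and singly bonded to O6, and O6 singly bonded to C8, the carbon of a carbonyl group. In both reactions, N3-C8 forms and O6-C8 breaks. C9-O6 rises to a double bond, and C9-N3 drops to a single bond. The carbonyl group on C8 and the methyl group on N3 keep their places. The one group that differs is the substituent on C8. In the cyclopentyl member it is a saturated ring of five carbon atoms, in the phenyl member a benzene ring of six carbon atoms, each joined to C8 through one ring carbon. This group stands directly on a reacting atom, the atom that gains the bond to N3 and loses the bond to O6. In each product, N3 carries three carbon substituents: the methyl group, the formyl group made up of C9 and O6, and the acyl group containing C8. The cyclopentyl member gives an imide with a cyclopentanecarbonyl group, the phenyl member an imide with a benzoyl group.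

One set of geometries, from the gas phase, serves both media; all barriers here are electronic energies from one level, B3LYP-D3(BJ)/def2-SVP; the two barriers have the same kind of zero: the reactant at its lowest located minimum; a gap is called only where it is larger than 1.0 kcal/mol. For the cyclopentyl member the barrier in the gas phase is 19.2 kcal/mol, for the phenyl member it is 22.7 kcal/mol: the cyclopentyl member has the lower barrier, by 3.5 kcal/mol. In a conductor-like polarizable continuum model of acetonitrile one finds a barrier of 18.6 kcal/mol for the cyclopentyl member and of 22.1 kcal/mol for the phenyl member; the gap is 3.5 kcal/mol, and the lower barrier is the cyclopentyl member's. The barriers move by -0.6 kcal/mol for the cyclopentyl member and by -0.6 kcal/mol for the phenyl member between the gas phase and the conductor-like model of acetonitrile: taken as the phenyl member's barrier less the cyclopentyl member's, the gap is +3.5 kcal/mol before the change and after, the same to the tenth. Over 136 counted pairs, made of 109 reactions of this class, a barrier's move has a median size of 0.7 kcal/mol, a gap's move one of 0.5 kcal/mol, and eight of ten gaps move by no more than 1.0 kcal/mol; of the 70 pairs whose gap is called in the gas phase, the order in the conductor-like model of acetonitrile is the same in 51, the reverse in none and too close to call in 19; this pair is one of those counted. When a further pair of the class is taken up, the estimate of the gap in the conductor-like model of acetonitrile is the gap in the gas phase, to within 1.0 kcal/mol in eight cases of ten; a single barrier moves further, though by less than twice as much: 0.7 kcal/mol in the median against 0.5 kcal/mol; none of these numbers says how accurate the continuum model is. The gap of this pair moves by 0.0 kcal/mol, which lies within the 1.0 kcal/mol that covers eight cases of ten; the order of the two holds, with the cyclopentyl member the lower in the gas phase as in the conductor-like model of acetonitrile.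

How often such an estimate holds was counted on some computed cases of the class; for further cases it may hold less often.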